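The question: what barrier does the step `O=[C:7]1[CH2:3][C@:4](c2ccccc2F)(C(F)(F)F)[O:8]1>>O=[C:7]=[O:8].Fc1ccccc1[C:4](C(F)(F)F)=[CH2:3]` have at each level of theory applied to its optimised structures, and how far does the number differ from level to level?

Two bonds have to break, C3-C7 and C4-O8. No bond forms between atoms that start apart. C3-C4 gains double-bond character, and O8-C7 rises to a double bond. The reactant `O=[C:7]1[CH2:3][C@:4](c2ccccc2F)(C(F)(F)F)[O:8]1` holds a four-membered ring of C3, C4, O8 and C7. C7 carries the carbonyl oxygen, C3 is a methylene group, and C4 bears the ortho-fluorophenyl group and the trifluoromethyl group. Cutting the ring along the two breaking bonds leaves C7 and O8 in `O=C=O`, while C3 and C4 end up in `[CH2:3]=[C:4](c1ccccc1F)C(F)(F)F`, where C3 is the methylene end.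

As drawn, from left to right, this step is a loss of carbon dioxide from a beta-lactone ([2+2] cycloreversion to an alkene).

The saddle point between these two sides and the minima on both of them were optimised at B3LYP-D3(BJ)/def2-SVP in the gas phase. The other two levels, B3LYP-D3(BJ)/6-31G(d) and ωB97X-D/def2-TZVP, are single points on those geometries. Several questions are open. How high is the barrier at the level of the optimisation? What do the two single points give for the same saddle point? What does each level give for the whole step, and how large is the shift in the barrier at each single point?

For the numbers that now come, unless something else is named, an energy here is an electronic energy at B3LYP-D3(BJ)/def2-SVP in the gas phase, and a barrier is counted from the reactant at its lowest located minimum. The saddle point carries a barrier in electronic energy above the reactant at its lowest located minimum at B3LYP-D3(BJ)/def2-SVP in the gas phase that comes to 38.8 kcal/mol. The single point with the other basis set of the same family of levels returns a barrier in electronic energy above the reactant at its lowest located minimum at B3LYP-D3(BJ)/6-31G(d)//B3LYP-D3(BJ)/def2-SVP in the gas phase that comes to 37.4 kcal/mol. The single point with the remaining level yields a barrier in electronic energy above the reactant at its lowest located minimum at ωB97X-D/def2-TZVP//B3LYP-D3(BJ)/def2-SVP in the gas phase that comes to 46.2 kcal/mol.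

Now the whole step, with carbon dioxide and the alkene apart from each other. The level of the optimisation yields a -9.3 kcal/mol reaction energy in electronic energy between the separate, relaxed molecules of the two sides at B3LYP-D3(BJ)/def2-SVP in the gas phase. The next level in the same order brings a -7.7 kcal/mol reaction energy in electronic energy between the separate, relaxed molecules of the two sides at B3LYP-D3(BJ)/6-31G(d)//B3LYP-D3(BJ)/def2-SVP in the gas phase. The remaining level brings a -10.4 kcal/mol reaction energy in electronic energy between the separate, relaxed molecules of the two sides at ωB97X-D/def2-TZVP//B3LYP-D3(BJ)/def2-SVP in the gas phase.

That leaves the shifts in the barrier, taken in the same order of levels. For the first single point, set against B3LYP-D3(BJ)/def2-SVP, B3LYP-D3(BJ)/6-31G(d)//B3LYP-D3(BJ)/def2-SVP lowers the barrier, counted from the reactant at its lowest located minimum, by 1.4 kcal/mol, both in electronic energy in the gas phase. For the second single point, set against B3LYP-D3(BJ)/def2-SVP, ωB97X-D/def2-TZVP//B3LYP-D3(BJ)/def2-SVP raises the barrier, counted from the reactant at its lowest located minimum, by 7.4 kcal/mol, both in electronic energy in the gas phase.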